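`C/[CH:6]=[CH:5]\N.C#[C:7][C:4](C)=O`

What sits at the reacting atoms, as drawn: an amino group on C5 and a methyl group on C6, at the two ends of a carbon-carbon double bond, and in the other molecule a carbonyl carbon, C4, carrying its oxygen and a methyl group and joined directly to the alkyne carbon C7. The reaction as drawn: `C/[CH:6]=[CH:5]\N.C#[C:7][C:4](C)=O>>C#[C:7][C@@H:5](N)[C@@H:6](C)[C:4](C)=O`. In this step two carbon-carbon bonds form, a carbon-carbon bond breaks and a carbon-carbon double bond becomes a single bond; the steps of its class, steps that start from two molecules, taken from a public data set and computed anew, all share this pattern of bonds between the same elements. The sorting looks at the changing bonds and at which of them share an atom, at nothing beyond in the molecules; the members hold up to 10 non-hydrogen atoms. Now each molecule. One, `C/[CH:6]=[CH:5]\N`, is an enamine: a three-carbon chain with nitrogen on its end, one hydrogen each on C5 and C6, and the amino and methyl groups drawn cis across the double bond. The other, `C#[C:7][C:4](C)=O`, is a methyl ketone whose carbonyl carbon carries an ethynyl group; C7 is the inner alkyne carbon, and its triple bond runs out to a terminal carbon with one hydrogen. The changes: C4-C7 breaks, C4-C6 forms, C7-C5 forms, and C5-C6 drops to a single bond. At the saddle point C4, C6, C5 and C7 make a ring of four atoms. The product is an open chain, `C#[C:7][C@@H:5](N)[C@@H:6](C)[C:4](C)=O`: C5 bears the amino group, the ethynyl group and one hydrogen, C6 bears the methyl group, the acetyl group and one hydrogen, and both are drawn as stereocentres. In this class two molecules meet at the saddle point; level, geometries and harmonic frequencies: B3LYP-D3(BJ)/def2-SVP; ideal gases, 298.15 K, 1 atm each; barriers count from the separated molecules. From electronic to Gibbs free energy a barrier adds three changes: zero-point energy, thermal enthalpy, and entropy times minus the temperature. For this step the calculation gives 41.2 kcal/mol in electronic energy and 56.4 kcal/mol in free energy: its correction is +15.2 kcal/mol. Two molecules become one unit at the saddle point, so free motion turns into vibration: the entropy term alone comes to +14.7 kcal/mol. 186 of this class's steps give a median correction of +13.8 kcal/mol; their middle four fifths span +12.2 kcal/mol to +15.2 kcal/mol; the step told here lies at the upper end of that range. On a further step of the class add 13.8 kcal/mol to the electronic barrier and keep a margin of 1.6 kcal/mol: that held in at least four of five counted steps. 41.2 kcal/mol plus 13.8 kcal/mol makes 55.0 kcal/mol; computed: 56.4 kcal/mol; the gap, 1.4 kcal/mol, lies inside the margin.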